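`COC(=O)[C:9]1=[C:5](c2cccnc2)[N:10](C)[C:6](=[O:3])[C:4]1=[O:1]`

Which bonds change in the step below, and what does its barrier come to in two kinds of calculation? A methyl ester group sits on C9, a pyridine ring on C5 and a methyl group on N10, while C6 carries O3 and C4 carries O1 as carbonyl oxygens. The reactant has a five-membered ring with one nitrogen. The reaction as drawn is `COC(=O)[C:9]1=[C:5](c2cccnc2)[N:10](C)[C:6](=[O:3])[C:4]1=[O:1]>>COC(=O)[C:9](/[C:5](c1cccnc1)=[N:10]/C)=[C:4]=[O:1].[C-:6]#[O+:3]`. As drawn, from left to right, this step is a loss of carbon monoxide from a pyrrole-2,3-dione to an imidoylketene.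

The ring runs from C9 to C5, N10, C6 and C4, and back to C9. C6 is an amide carbonyl carbon, bonded to N10, C4 and O3. C4 is a ketone carbon, bonded to C6, C9 and O1. C9 and C5 share the one carbon-carbon double bond of the ring, and C5 is also bonded to N10. The ester group and the pyridine ring stand outside the list of changing bonds.

Two bonds break, N10-C6 and C6-C4, and both of them are bonds to C6. C6 leaves with O3 as carbon monoxide, and C6-O3 rises to a triple bond. No bond forms between atoms that were apart in the reactant. N10-C5 rises to a double bond, C9-C5 drops to a single bond, and C4-C9 rises to a double bond. C4-O1 is drawn as a double bond on both sides. The ring is gone: the open-chain product has a new imine at C5 and a new ketene unit, in which C9 keeps the ester group.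

Geometries from B3LYP-D3(BJ)/def2-SVP; on them electronic energies in the gas phase, barriers from the reactant at its lowest located minimum. At B3LYP/def2-SVP this step's barrier is 46.6 kcal/mol, at B3LYP-D3(BJ)/def2-SVP 45.8 kcal/mol: a move by -0.8 kcal/mol. That move has a median of -0.5 kcal/mol in its class (84 steps computed alike) and runs from -1.0 kcal/mol to -0.1 kcal/mol in eight of ten: this step lies inside that span. The class's median move, -0.5 kcal/mol, is small: what counts on a next step of this class computed alike is the allowance: the barrier at B3LYP/def2-SVP with the median added came within 0.5 kcal/mol of the barrier at B3LYP-D3(BJ)/def2-SVP in eight of ten or more of these steps. Held against this step: the sum, 46.1 kcal/mol, lies 0.3 kcal/mol from the barrier at B3LYP-D3(BJ)/def2-SVP, 45.8 kcal/mol: inside the allowance.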